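What could the forecaster see, and what could it not? It had the structures, the bonds that change, the level, the medium and the question, and it had no number of the calculation. The step as drawn is `C[C:2]1=[N+:6]([O-:9])CCC1.C/[CH:1]=[CH:8]\CC#N>>C[C@@:2]12CCC[N:6]1[O:9][C@H:8](CC#N)[C@@H:1]2C`. As drawn, from left to right, this step is a 1,3-dipolar cycloaddition of a nitrone to an alkene. Partner A is `C[C:2]1=[N+:6]([O-:9])CCC1`, which bears C2, N6 and O9, and partner B is `C/[CH:1]=[CH:8]\CC#N`, which bears C1 and C8. Partner A holds its carbon-nitrogen double bond in a five-membered ring. C2 carries a methyl group, as does C1, and C8 carries the cyanomethyl group. O9 is bonded to N6. Two bonds form, C2-C1 and O9-C8.

The forecaster reasoned that forming C2-C1 would create a quaternary centre at C2, facing a carbon with a methyl group of its own. It expected that bond to stand noticeably longer at the transition state than O9-C8. The forecaster thought that the small oxygen end would meet C8 more easily. The forecaster judged that the cyanomethyl group would do little electronically through its one saturated carbon. The forecaster concluded that partner B should behave as a neutral and sluggish alkene. The forecaster assumed that this pairing would set the height of the barrier above the complex of the two partners. The forecaster pictured a transition state midway along the path, and it judged that central.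

What does the saddle point look like, then? It has the endo shape. How long are the forming bonds there? The optimised structure has C2-C1 at 2.13 Å at the transition state. The forecast of 2.30 Å for C2-C1 turned out 0.17 Å too long. What of the carbon-oxygen bond? The same structure has O9-C8 at 2.00 Å. The forecast of 2.05 Å for O9-C8 turned out 0.05 Å too long, which counts as a hit. For scale, the path ends with C2-C1 at 1.57 Å at the product end of the path and O9-C8 at 1.43 Å.

How far have the two bonds come along the path? That takes bond orders, and bond orders are Wiberg bond orders in the IAO basis and charges are IAO charges, at B3LYP-D3(BJ)/def2-SVP. The bond order of C2-C1 at the transition state, 0.44, and that of O9-C8, 0.42, are about the same. The drawn double bonds C2-N6 and C1-C8 each drop to a single bond in the product. At the saddle point the calculation has a bond order of 1.26 for C2-N6 at the transition state and a bond order of 1.41 for C1-C8. What share of the change is that for the new bonds? C2-C1 has covered 47% of the way to its product bond order, and O9-C8 has covered 44% of the way to its product bond order. The two forming bonds have made 45% of their change in bond order on average, and the structure has a synchronicity of 0.97 at the transition state. The blind forecast that the transition state would be central holds: this is a central transition state. The path has a single stage, and along the path C2-C1 and O9-C8 change together.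

Where does charge stand at the two points of the path? O9 has -0.54 e on O9 at the reactant end of the path, beside -0.42 e on O9 at the transition state. C8 has -0.14 e on C8 at the reactant end of the path, beside -0.06 e on C8 at the transition state. Which pair of frontier orbitals lies closer? The gap from the HOMO of partner A to the LUMO of partner B at B3LYP-D3(BJ)/def2-SVP, 5.3 eV, is smaller than the gap from the HOMO of partner B to the LUMO of partner A at B3LYP-D3(BJ)/def2-SVP, 7.2 eV.

Energies are needed next, and unless something else is named, barriers are counted from the complex of the two partners and given in electronic energy, in the gas phase, at ωB97M-V/def2-TZVP//B3LYP-D3(BJ)/def2-SVP. What must be paid to bring each partner into its transition-state shape? The electronic distortion energy of partner A at B3LYP-D3(BJ)/def2-SVP in the gas phase, 21.0 kcal/mol, is larger than that of partner B, 16.1 kcal/mol. What comes back from the contact of the two? The 21.0 kcal/mol of electronic energy to distort partner A, the 16.1 kcal/mol of electronic energy to distort partner B and the electronic interaction energy of -26.9 kcal/mol between them add up to the barrier of 10.2 kcal/mol in electronic energy above the separated molecules at B3LYP-D3(BJ)/def2-SVP in the gas phase. Seen from the complex, the saddle point carries a 22.9 kcal/mol barrier at B3LYP-D3(BJ)/def2-SVP in the gas phase, in electronic energy, above the complex of the two partners. One caution: in a basis of this size each partner borrows the other's basis functions once the two are close, which lowers the complex and the transition state by a few kcal/mol against the separated molecules (basis-set superposition). Where does the step end? The calculation places it at a -16.7 kcal/mol reaction energy at ωB97M-V/def2-TZVP//B3LYP-D3(BJ)/def2-SVP in the gas phase, in electronic energy, between the minima at the two ends of the path. How high, then, is the climb from the complex? The calculation gives a 25.6 kcal/mol barrier at ωB97M-V/def2-TZVP//B3LYP-D3(BJ)/def2-SVP in the gas phase, in electronic energy, above the complex of the two partners. The blind forecast of 19.5 kcal/mol for the barrier in electronic energy above the complex of the two partners at ωB97M-V/def2-TZVP//B3LYP-D3(BJ)/def2-SVP in the gas phase turned out 6.1 kcal/mol too low.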